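Which bonds does the step `[N-:8]=[N+:6]=[O:2].FC(F)C[C:4]#[CH:7]>>FC(F)C[c:4]1[o:2][n:6][n:8][cH:7]1` make and break, and what does it show for a further step of its class?

The step drawn here, read from left to right, is a 1,3-dipolar cycloaddition of nitrous oxide to an alkyne.

Two bonds form, O2-C4 and N8-C7, and the drawing shows no atom leaving its partner. Nitrous oxide is an unbranched chain of three atoms, double-bonded from O2 to N6 and from N6 to N8, with a formal positive charge on N6 and a formal negative charge on N8. The alkyne is a terminal one: C7 carries a hydrogen, and C4 carries a methylene group that leads to a difluoromethyl end. C4-C7, triple in the alkyne, is a ring bond in the product; O2-N6 and N6-N8, double in nitrous oxide, are ring bonds there too. The product is an uncharged five-membered ring, running O2, N6, N8, C7, C4, and the new bonds close it at both ends of the old chain.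

A reaction energy is the difference between the separate, relaxed molecules of the two sides; the energies are electronic, in the gas phase; the two levels differ in how the energy is computed, not in the structures: the geometries are those of B3LYP-D3(BJ)/def2-SVP.

At B3LYP/def2-SVP this step's reaction energy is -42.0 kcal/mol; at B3LYP-D3(BJ)/def2-SVP it is -45.7 kcal/mol; that is a shift of -3.7 kcal/mol.

For this class (119 counted steps), shifts run from -6.0 kcal/mol to -3.9 kcal/mol in eight cases of ten, with a median of -4.3 kcal/mol; this step, one of those counted, lies over that span.

For a further step in this class, take 4.3 kcal/mol off the value at B3LYP/def2-SVP, and the result estimates that step's reaction energy at B3LYP-D3(BJ)/def2-SVP, with a margin of 1.7 kcal/mol (how far that span reaches from its median); it is the shift's spread that the margin measures: how near either level comes to the true value is another matter.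

For this step the rule yields -42.0 kcal/mol less 4.3 kcal/mol, that is -46.3 kcal/mol, where B3LYP-D3(BJ)/def2-SVP gives -45.7 kcal/mol, 0.6 kcal/mol away, inside the margin; without the median shift the two values lie 3.7 kcal/mol apart; a step beyond the span's end nearer the median can still lie inside the margin, which is the span's longer side.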